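The carbamoyl member: `C/[CH:7]=[CH:5]/[CH2:2][CH2:1]/[CH:4]=[CH:8]/C(N)=O>>C[C@@H:7]([CH:5]=[CH2:2])[C@@H:8](C(N)=O)[CH:4]=[CH2:1]`. The cyclopropyl member: `C/[CH:7]=[CH:5]/[CH2:2][CH2:1]/[CH:4]=[CH:8]/C1CC1>>C[C@H:7]([CH:5]=[CH2:2])[C@H:8](C1CC1)[CH:4]=[CH2:1]`. Each of the two reactions drawn here, read from left to right, is a Cope rearrangement.

The single change between the two structures is the group on C8: the carbamoyl member carries a carbamoyl group there, bound through its carbonyl carbon, and the cyclopropyl member a cyclopropyl group, a three-membered carbon ring bound through one of its ring carbons. Everything else in the two reactants is drawn alike. Each is an open chain of six carbons in the order C7, C5, C2, C1, C4, C8, with a methyl group on C7. Its two double bonds, C7-C5 and C4-C8, are both drawn trans, and the methylene carbons C2 and C1 lie between them. In both members the new bond C7-C8 forms between the two chain ends, and C2-C1 breaks. C7-C5 and C4-C8 each drop to a single bond; C5-C2 and C1-C4 each rise to a double bond. The varied group sits directly on a reacting atom: C8 is one end of the new bond. The products are open-chain dienes in which C7, bearing the methyl group, and C8, bearing the varied group, are adjacent stereocentres, each carrying a vinyl group that ends in a methylene carbon, C2 and C1 respectively.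

Electronic energy and the gas phase apply to every barrier here; a gap is called only where it is larger than 1.0 kcal/mol; each structure is the one optimised at B3LYP-D3(BJ)/def2-SVP, whatever the level of its energy; both members' barriers are counted from the reactant at its lowest located minimum. At M06-2X/def2-TZVP, the carbamoyl member has a barrier of 36.4 kcal/mol and the cyclopropyl member one of 39.7 kcal/mol: the carbamoyl member has the lower barrier, by 3.3 kcal/mol. The carbamoyl member's barrier stands at 38.4 kcal/mol and the cyclopropyl member's at 41.5 kcal/mol at ωB97M-V/def2-TZVP; between the two lies a gap of 3.1 kcal/mol, the carbamoyl member being the lower. From M06-2X/def2-TZVP to ωB97M-V/def2-TZVP the carbamoyl member's barrier moves by +2.0 kcal/mol and the cyclopropyl member's by +1.8 kcal/mol; with its sign, as the cyclopropyl member's barrier less the carbamoyl member's, the gap reads +3.3 kcal/mol and then +3.1 kcal/mol: a move of 0.2 kcal/mol. Across 249 counted pairs of 192 reactions in this class, by size, the median move is 2.4 kcal/mol for a barrier and 0.3 kcal/mol for a gap, and eight gaps of ten move by 0.5 kcal/mol or less; of the 147 pairs whose gap is called at M06-2X/def2-TZVP, the order at ωB97M-V/def2-TZVP is the same in 133, the reverse in none and too close to call in 14; this pair is one of those counted. Where a further pair of the class comes in, take the gap at M06-2X/def2-TZVP as the estimate of the gap at ωB97M-V/def2-TZVP, usually to within 0.5 kcal/mol; a single barrier is another matter: its median move, 2.4 kcal/mol, is at least twice the gap's, 0.3 kcal/mol; the 0.5 kcal/mol comes from the spread of the gaps' moves and says nothing of the error of either level. The gap of this pair moves by 0.2 kcal/mol, which lies within the 0.5 kcal/mol that covers eight cases of ten; the carbamoyl member has the lower barrier at M06-2X/def2-TZVP and at ωB97M-V/def2-TZVP alike: the order holds.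

How often such an estimate holds was counted on some computed cases of the class; for further cases it may hold less often.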